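Start with the reactant as drawn, every bond still in its place: `C[C:2](N)([C:9]#N)[C-:8]=[NH2+:5]`. C2 is a carbon with four different neighbours. It carries a methyl group, an amino group, the cyano group through its carbon C9, and the carbon C8. C8 is drawn with a formal negative charge and a double bond to N5, which bears two hydrogens and the formal positive charge. C8 has only these two neighbours, C2 and N5.

The product is `C/[C:2](N)=[C:8](\[C:9]#N)[NH2:5]`. Here the cyano group stands on C8. C2 keeps its methyl and amino groups and is now drawn with a double bond to C8, and N5 is a plain amino nitrogen on C8, with the formal charges gone. Reading the two drawings side by side gives the list of changes. C8-C9 forms. C2-C9 breaks. C8-C2 rises to a double bond, and C8-N5 drops to a single bond. The cyano group moves from one carbon to its neighbour, and C2, C8 and C9 are the three atoms of the ring at the transition state.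

That leaves several things open for somebody who wants to picture the move. How high is the barrier? Where along the way does the top lie? How do the old and the new bond to C9 stand at a given moment of the shift? Does the cyano group ever rest between the two carbons?

Two conventions are needed to follow the path. On the energies, the level is B3LYP-D3(BJ)/def2-SVP in the gas phase and the energies are given in electronic energy, unless something else is named; a barrier is counted from the minimum at the reactant end of the path. On the bonding, charges are IAO charges and bond orders are Wiberg bond orders in the IAO basis.

The thing to look at near the start of the stretch is how close C9 already is to C8 while it is still held by C2. The calculation finds that at 1% of the stretch of the path in which the bonds change the electronic energy at B3LYP-D3(BJ)/def2-SVP in the gas phase is 9.2 kcal/mol above the minimum at the reactant end of the path, with C8-C9 at 2.15 Å (bond order 0.08), C2-C9 at 1.50 Å (0.95).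

Next, the top of the path. In the calculation, the transition state comes at 41% of the stretch of the path in which the bonds change. Also, judged by how far the bond changes have come, the transition state is central. The climb itself is a barrier in electronic energy above the minimum at the reactant end of the path at B3LYP-D3(BJ)/def2-SVP in the gas phase that comes to 23.0 kcal/mol. With the energy taken again on the same geometries, the result is a barrier in electronic energy above the minimum at the reactant end of the path at ωB97M-V/def2-TZVP//B3LYP-D3(BJ)/def2-SVP in the gas phase that comes to 27.4 kcal/mol.

How do the two bonds to C9 share the change? For the new bond, C8-C9 is half changed at 40% of the stretch of the path in which the bonds change. For the old one, C2-C9 is half changed at 51% of that stretch.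

As for a resting place on the way, the path has a single stage.

What remains is to see the molecule just past the top, where C9 sits between its old partner C2 and its new partner C8. Both distances and both bond orders are worth reading there, next to the energy: at 52% of the stretch of the path in which the bonds change the electronic energy at B3LYP-D3(BJ)/def2-SVP in the gas phase is 21.3 kcal/mol above the minimum at the reactant end of the path, with C8-C9 at 1.60 Å (bond order 0.77), C2-C9 at 1.72 Å (0.50).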